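The step to be discussed is `[CH2:9]=[N+:2]=[N-:1].C[C:5]#[C:3]C1CCC1>>C[C:5]1=[C:3](C2CCC2)[CH2:9][N:2]=[N:1]1`. In the alkyne `C[C:5]#[C:3]C1CCC1`, C5 carries a methyl group and C3 carries a cyclobutyl group. In the diazo partner `[CH2:9]=[N+:2]=[N-:1]`, the carbon C9 bears two hydrogens and the terminal nitrogen N1 bears no substituent. As drawn, from left to right, this step is a 1,3-dipolar cycloaddition of a diazo compound to an alkyne. Two new bonds form as drawn, C9-C3 and N1-C5, and they close a ring of five atoms in `C[C:5]1=[C:3](C2CCC2)[CH2:9][N:2]=[N:1]1`. In that ring the methyl group stays on C5 and the cyclobutyl group stays on C3, the two carbons now being joined by a double bond. C9-N2 drops to a single bond.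

What, then, is the barrier of this step? From which point on the path is it counted, and how does the figure respond when the geometries stay and the level of theory changes? For what comes next, unless the sentence names something else, read every energy as electronic energy at ωB97M-V/def2-TZVP on geometries from B3LYP-D3(BJ)/def2-SVP in the gas phase and every barrier as measured from the separated molecules.

The calculation assigns the saddle point, where the reacting atoms form a ring of five atoms, an 18.8 kcal/mol barrier at ωB97M-V/def2-TZVP//B3LYP-D3(BJ)/def2-SVP in the gas phase, in electronic energy, above the separated molecules. The two partners also form a complex, and this minimum at the reactant end of the path is a starting point of its own. Counted from there, the same saddle point carries a 22.3 kcal/mol barrier at ωB97M-V/def2-TZVP//B3LYP-D3(BJ)/def2-SVP in the gas phase, in electronic energy, above the complex of the two partners. Two zeros are now in play for one saddle point. How far apart do they lie? Counted from the complex of the two partners the barrier in electronic energy at B3LYP-D3(BJ)/def2-SVP in the gas phase is 4.7 kcal/mol higher than counted from the separated molecules. Keep basis-set superposition in mind: with a double-zeta basis, partners that sit close use each other's basis functions, so the complex and the saddle point both come out a few kcal/mol too low relative to the separated molecules.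

A separate question concerns the method used for the energies. What becomes of the barrier when one set of structures is evaluated at several levels? On the geometries optimised at B3LYP-D3(BJ)/def2-SVP, the saddle point's and those of the minima on both sides, the barrier in electronic energy above the separated molecules in the gas phase comes to 15.6 kcal/mol at B3LYP-D3(BJ)/def2-SVP, 20.5 kcal/mol at M06-2X/def2-TZVP, 15.1 kcal/mol at PBE0-D3(BJ)/def2-SVP and 18.8 kcal/mol at ωB97M-V/def2-TZVP. The level of the geometries themselves serves as the reference for two shifts. In one comparison, from B3LYP-D3(BJ)/def2-SVP to M06-2X/def2-TZVP//B3LYP-D3(BJ)/def2-SVP the barrier, counted from the separated molecules, rises by 4.9 kcal/mol; both barriers are in electronic energy in the gas phase. In the other, from B3LYP-D3(BJ)/def2-SVP to PBE0-D3(BJ)/def2-SVP//B3LYP-D3(BJ)/def2-SVP the barrier, counted from the separated molecules, moves by 0.5 kcal/mol: the two values count as about the same; both barriers are in electronic energy in the gas phase.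

What remains is the product end of the path. The step has a -51.9 kcal/mol reaction energy at ωB97M-V/def2-TZVP//B3LYP-D3(BJ)/def2-SVP in the gas phase, in electronic energy, between the minima at the two ends of the path. The path shows a -47.7 kcal/mol reaction energy at B3LYP-D3(BJ)/def2-SVP in the gas phase, in electronic energy, between the minima at the two ends of the path.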